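Both members share one skeleton, `[H]/N=[CH:2]/[NH:4][C:7](N)=[O:8]` for the hydrogen member and `[H]/N=[CH:2]/[N:4](C)[C:7](N)=[O:8]` for the methyl member. C2 is the carbon of a formimidoyl group and is bonded to N4. N4 is bonded in turn to the carbonyl carbon C7, which bears an amino group and the oxygen O8. In the step, written for the hydrogen member as `[H]/N=[CH:2]/[NH:4][C:7](N)=[O:8]>>[H]/N=[CH:2]/[O:8]/[C:7](N)=[N:4]/[H]`, C2 moves from nitrogen to oxygen: C2-O8 forms and N4-C2 breaks. N4-C7 rises to a double bond and C7-O8 drops to a single bond. The reacting atoms C2, N4, C7 and O8 form a ring of four atoms at the transition state. No proton moves in either drawn reaction. The one group that is changed, hydrogen or methyl, sits directly on N4, an atom that gives up a bond in the step.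

From the structures alone a forecaster reasoned along two lines. It reasoned that a methyl group on N4 would press against its neighbours in the reactant and would twist N4 out of conjugation with the carbonyl group. The forecaster expected this to raise the reactant and to weaken the bond to C2 that has to break. It also reasoned that N4 would become an imine nitrogen along the way, and that an alkyl group should stabilise such a nitrogen by donation. The forecaster judged the opposing thought of a poorer leaving group to be of small weight, since in its view the nitrogen would keep its electrons inside the forming imine. The forecaster therefore expected the methyl member to have the lower barrier.

For the energies, the level is ωB97M-V/def2-TZVP//B3LYP-D3(BJ)/def2-SVP in the gas phase and the energies are given in electronic energy, unless something else is named; a barrier is counted from the minimum at the reactant end of the path. On the order of the two members, the blind forecast that the methyl member would have the lower barrier holds: the barrier in electronic energy above the minimum at the reactant end of the path at ωB97M-V/def2-TZVP//B3LYP-D3(BJ)/def2-SVP in the gas phase for the methyl member, 59.5 kcal/mol, is lower than that for the hydrogen member, 60.6 kcal/mol. In the calculation, the barrier in electronic energy above the minimum at the reactant end of the path at ωB97M-V/def2-TZVP//B3LYP-D3(BJ)/def2-SVP in the gas phase of the methyl member lies 1.1 kcal/mol below that of the hydrogen member. The blind forecast of 2.0 kcal/mol for the gap by which the methyl member would lie below the other, both barriers taken in electronic energy above the minimum at the reactant end of the path at ωB97M-V/def2-TZVP//B3LYP-D3(BJ)/def2-SVP in the gas phase, came out 0.9 kcal/mol too large, which counts as a hit.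

The changed group stands on N4. The bond to ask about next is the breaking one, and on its length, N4-C2 at the transition state of the hydrogen member, 1.83 Å, and C2-N4 at the transition state of the methyl member, 1.83 Å, are about the same. For the forming bond across the ring, C2-O8 at the transition state of the methyl member, 1.67 Å, is shorter than that bond at the transition state of the hydrogen member, 1.72 Å. A word on terms comes next: by bond order is meant the Wiberg bond order in the IAO basis, at B3LYP-D3(BJ)/def2-SVP. For the breaking bond, the share of its change in bond order that N4-C2 has made at the transition state of the hydrogen member, 56%, and the share of its change in bond order that C2-N4 has made at the transition state of the methyl member, 57%, are about the same. For the forming bond, the share of its change in bond order that C2-O8 has made at the transition state of the hydrogen member, 52%, and that at the transition state of the methyl member, 57%, are about the same. Within each member the two bonds can be set against each other: at the transition state of the hydrogen member, N4-C2 and C2-O8 are about equally far along, and at the transition state of the methyl member, C2-N4 and C2-O8 are about equally far along. As for the place of the saddle point on the path, the transition state is central in both members. Where the step ends is the remaining question, and here the reaction energy in electronic energy between the minima at the two ends of the path at ωB97M-V/def2-TZVP//B3LYP-D3(BJ)/def2-SVP in the gas phase for the hydrogen member, 23.7 kcal/mol, is lower than that for the methyl member, 25.2 kcal/mol.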